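Question: how does the four-membered ring of `CC1C(=O)C(O)=C1O` open to `C/C=C(\O)C(O)=C=O`, how high is the barrier, and what does the transition state look like?

The forecaster thought at once of a ring opening in which the pi system would reorganise as the ring bond gives way. As drawn, the labelled reaction is `C[CH:4]1[C:8](=O)[C:6](O)=[C:7]1O>>C/[CH:4]=[C:7](\O)[C:6](O)=[C:8]=O`. C4 is the saturated ring carbon that carries the methyl group, and C8 is the carbonyl carbon next to it. C6 and C7 each carry a hydroxyl group and share the ring double bond. The bond C4-C8 breaks. C4-C7 rises to a double bond, C6-C7 drops to a single bond, and C6-C8 rises to a double bond. The carbon C8 thus ends up doubly bonded to both its oxygen and C6.

The forecaster reasoned that the barrier would be paid for twisting the breaking bond out of the ring until it could overlap with the new pi system. It expected the two hydroxyl groups to bring the barrier down somewhat by supporting the emerging fragment. The methyl group on C4 was expected to ease the loss of the bond mildly. The forecaster judged that the open product would lie close in energy to the ring, and it concluded that the transition state should therefore be central. For such a position it expected a breaking bond that would be stretched yet still overlapping.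

Now to the computed path, geometry first. The reacting atoms C4, C7, C6 and C8 form a ring of four atoms at the saddle point, and the path runs in one stage. The optimised ring starts with a C4-C8 distance of 1.58 Å at the reactant end of the path. At the saddle point, marked by a single imaginary frequency of 379i cm-1, the calculation finds a C4-C8 distance of 2.21 Å at the transition state. On that length, the forecast of 2.08 Å for C4-C8 is 0.13 Å shorter than the calculated value and counts as a hit.

For the energies a convention is needed: energies are given in electronic energy at ωB97M-V/def2-TZVP//B3LYP-D3(BJ)/def2-SVP in the gas phase, unless something else is named, and a barrier is counted from the minimum at the reactant end of the path. With other functionals applied to the same structures, the climb comes out as a barrier of 25.4 kcal/mol in electronic energy above the minimum at the reactant end of the path at B3LYP-D3(BJ)/def2-SVP in the gas phase. A second check yields a barrier of 28.7 kcal/mol in electronic energy above the minimum at the reactant end of the path at M06-2X/def2-TZVP//B3LYP-D3(BJ)/def2-SVP in the gas phase. The reference value is a barrier of 29.2 kcal/mol in electronic energy above the minimum at the reactant end of the path at ωB97M-V/def2-TZVP//B3LYP-D3(BJ)/def2-SVP in the gas phase. The blind forecast of 30.0 kcal/mol for the barrier in electronic energy above the minimum at the reactant end of the path at ωB97M-V/def2-TZVP//B3LYP-D3(BJ)/def2-SVP in the gas phase lies 0.8 kcal/mol over the calculated value and counts as a hit. The opening itself carries a reaction energy of 14.9 kcal/mol in electronic energy between the minima at the two ends of the path at ωB97M-V/def2-TZVP//B3LYP-D3(BJ)/def2-SVP in the gas phase. At this level the open product lies higher in energy, relative to the ring, than the forecaster expected.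

What remains is how the bonds stand at the saddle point. A word on terms: by bond order is meant the Wiberg bond order in the IAO basis, by charge the IAO charge, at B3LYP-D3(BJ)/def2-SVP. The breaking bond retains a bond order of 0.36 for C4-C8 at the transition state. Around the rest of the ring stand a bond order of 1.31 for C4-C7, a bond order of 1.26 for C6-C7 and a bond order of 1.33 for C6-C8. Measured along its own course, C4-C8 has covered 63% of the way to its product bond order. Regarding the place of the saddle point on the path, the blind forecast that the transition state would be central does not hold: the transition state is late.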